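I start with what is drawn: `C[N+:3](=[CH2:6])[CH2-:4].C1CC1[C:9]#[CH:7]>>C[N:3]1[CH2:6][CH:7]=[C:9](C2CC2)[CH2:4]1`. The cyclopropyl group sits on C9. In the other member, `C[N+:3](=[CH2:6])[CH2-:4].CO[C:9]#[CH:7]>>CO[C:9]1=[CH:7][CH2:6][N:3](C)[CH2:4]1`, a methoxy group sits on C9, bonded through its oxygen. C7 carries hydrogen in both members. The ylide `[CH2:6]=[N+:3]([CH2-:4])C` is common to both, with its methylene ends C4 and C6 on N3. C4-C9 forms and C6-C7 forms, so a five-membered ring closes. C6-N3 drops to a single bond, and C7-C9 drops from a triple to a double bond. So the one change sits directly on an atom that gains a bond.

Now the structures alone. The forecaster reasoned that this ylide is a strongly electron-rich partner. It reasoned that a better acceptor of electron density should give a lower barrier. The forecaster thought that the oxygen lone pair would push electron density into the triple bond. That donor against donor mismatch should make the methoxy alkyne the slower partner. The forecaster judged the cyclopropyl group a weak donor that would leave the triple bond close to that of a plain alkyl alkyne. The forecaster expected the cyclopropyl member to have the lower barrier and guessed the size of the gap.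

The setting, unless another is named: electronic energy, ωB97M-V/def2-TZVP//B3LYP-D3(BJ)/def2-SVP, the gas phase, with a barrier measured from the separated molecules. The blind forecast that the cyclopropyl member would have the lower barrier does not hold: the barrier in electronic energy above the separated molecules at ωB97M-V/def2-TZVP//B3LYP-D3(BJ)/def2-SVP in the gas phase for the methoxy member, -0.7 kcal/mol, is lower than that for the cyclopropyl member, 1.0 kcal/mol. On the size of the gap, the blind forecast of 3.0 kcal/mol for the gap by which the cyclopropyl member would lie below the other, both barriers taken in electronic energy above the separated molecules at ωB97M-V/def2-TZVP//B3LYP-D3(BJ)/def2-SVP in the gas phase, came out 4.7 kcal/mol too large. In the calculation, the barrier in electronic energy above the separated molecules at ωB97M-V/def2-TZVP//B3LYP-D3(BJ)/def2-SVP in the gas phase of the cyclopropyl member lies 1.7 kcal/mol above that of the methoxy member.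

Now I look at each transition state. By bond order is meant the Wiberg bond order in the IAO basis, by charge the IAO charge, at B3LYP-D3(BJ)/def2-SVP. The group stands on C9. The bond I ask about is C4-C9. C4-C9 at the transition state of the methoxy member, 2.49 Å, is shorter than that bond at the transition state of the cyclopropyl member, 2.53 Å. Then I turn to C6-C7, at the carbon that bears hydrogen. C6-C7 at the transition state of the methoxy member, 2.78 Å, is longer than that bond at the transition state of the cyclopropyl member, 2.52 Å.

I set the two distances side by side inside each member. C6-C7 at the transition state of the methoxy member, 2.78 Å, is longer than C4-C9, 2.49 Å. Beside that, C6-C7 at the transition state of the cyclopropyl member, 2.52 Å, and C4-C9, 2.53 Å, are about the same. How far has each bond come? At the transition state of the methoxy member, C4-C9 and C6-C7 are about equally far along, and C6-C7 and C4-C9 are about equally far along at the transition state of the cyclopropyl member. Where on the path do these saddle points stand? The transition state is early in both members.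

I go to the two alkyne carbons. The charge on C9 at the transition state of the methoxy member, 0.12 e, is more positive than that at the transition state of the cyclopropyl member, -0.07 e. On its neighbour C7, the charge on C7 at the transition state of the methoxy member, -0.37 e, is more negative than that at the transition state of the cyclopropyl member, -0.27 e. The ylide ends come next: the two members are about the same in the charge on C6 and the charge on C4, all at the transition state. Where does the step end? The reaction energy in electronic energy between the separate, relaxed molecules of the two sides at ωB97M-V/def2-TZVP//B3LYP-D3(BJ)/def2-SVP in the gas phase for the cyclopropyl member, -86.5 kcal/mol, is higher than that for the methoxy member, -97.9 kcal/mol.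

Does the C6-C7 distance at the transition state go along with the barrier here? In this pair the lower barrier in electronic energy above the separated molecules at ωB97M-V/def2-TZVP//B3LYP-D3(BJ)/def2-SVP in the gas phase goes with the longer C6-C7 distance at the transition state.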